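`C1CC1[N+:4](=[CH2:8])[O-:2].O=C1OC[CH:1]=[CH:3]1`

Five atoms carry all the change in this step: C8, N4 and O2 of `C1CC1[N+:4](=[CH2:8])[O-:2]`, and C1 and C3 of `O=C1OC[CH:1]=[CH:3]1`. At the saddle point these reacting atoms form a ring of five, in the exo arrangement.

What do the drawn structures demand? C8-C1 forms and O2-C3 forms. C8-N4 drops to a single bond, and C1-C3 drops to a single bond as well. The formal charges on N4 and O2 are gone in `O=C1OC[C@H:1]2[CH2:8][N:4](C3CC3)[O:2][C@@H:3]12`, where the cyclopropyl group still stands on N4 and the lactone ring is joined to the new ring through C1 and C3.

Where do the geometries come from? The saddle point and the minima on both sides were optimised at B3LYP-D3(BJ)/def2-SVP in the gas phase; each of the other levels is a single point on those structures. One convention is needed before any energy: unless something else is named, an energy here is an electronic energy at B3LYP-D3(BJ)/def2-SVP in the gas phase, and a barrier is counted from the separated molecules.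

How high is the barrier of this step at each of the other levels, and which way does each one shift it from the geometry's own level?

The shifts come first, starting with the level that shares its name with the geometry's own. Set against B3LYP-D3(BJ)/def2-SVP, B3LYP/6-31G(d)//B3LYP-D3(BJ)/def2-SVP raises the barrier, counted from the separated molecules, by 6.9 kcal/mol, both in electronic energy in the gas phase.

Next comes the level that keeps the basis set of the geometry. Set against B3LYP-D3(BJ)/def2-SVP, PBE0-D3(BJ)/def2-SVP//B3LYP-D3(BJ)/def2-SVP lowers the barrier, counted from the separated molecules, by 1.9 kcal/mol, both in electronic energy in the gas phase.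

Two levels remain, and they share one basis set. Set against B3LYP-D3(BJ)/def2-SVP, M06-2X/6-311+G(d,p)//B3LYP-D3(BJ)/def2-SVP raises the barrier, counted from the separated molecules, by 5.0 kcal/mol, both in electronic energy in the gas phase. Set against B3LYP-D3(BJ)/def2-SVP, ωB97X-D/6-311+G(d,p)//B3LYP-D3(BJ)/def2-SVP raises the barrier, counted from the separated molecules, by 5.3 kcal/mol, both in electronic energy in the gas phase.

What are the barriers themselves? The starting value is a 7.7 kcal/mol barrier in electronic energy above the separated molecules at B3LYP-D3(BJ)/def2-SVP in the gas phase. The second level yields a 14.6 kcal/mol barrier in electronic energy above the separated molecules at B3LYP/6-31G(d)//B3LYP-D3(BJ)/def2-SVP in the gas phase. Then comes a 5.8 kcal/mol barrier in electronic energy above the separated molecules at PBE0-D3(BJ)/def2-SVP//B3LYP-D3(BJ)/def2-SVP in the gas phase. The calculation finds a 12.7 kcal/mol barrier in electronic energy above the separated molecules at M06-2X/6-311+G(d,p)//B3LYP-D3(BJ)/def2-SVP in the gas phase. The remaining single point has a 13.0 kcal/mol barrier in electronic energy above the separated molecules at ωB97X-D/6-311+G(d,p)//B3LYP-D3(BJ)/def2-SVP in the gas phase.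

What does closing the two bonds give back? For the geometry's own level the answer is a reaction energy in electronic energy between the separate, relaxed molecules of the two sides at B3LYP-D3(BJ)/def2-SVP in the gas phase that comes to -26.3 kcal/mol. The same order of levels continues with a reaction energy in electronic energy between the separate, relaxed molecules of the two sides at B3LYP/6-31G(d)//B3LYP-D3(BJ)/def2-SVP in the gas phase that comes to -21.4 kcal/mol. After it stands a reaction energy in electronic energy between the separate, relaxed molecules of the two sides at PBE0-D3(BJ)/def2-SVP//B3LYP-D3(BJ)/def2-SVP in the gas phase that comes to -33.2 kcal/mol. The fourth entry is a reaction energy in electronic energy between the separate, relaxed molecules of the two sides at M06-2X/6-311+G(d,p)//B3LYP-D3(BJ)/def2-SVP in the gas phase that comes to -30.3 kcal/mol. The series closes with a reaction energy in electronic energy between the separate, relaxed molecules of the two sides at ωB97X-D/6-311+G(d,p)//B3LYP-D3(BJ)/def2-SVP in the gas phase that comes to -28.7 kcal/mol.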